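Question: which bonds does the step `C/[CH:6]=[S+:5]/[O-:7].O=C(c1ccco1)[CH:9]=[CH2:1]>>C[C@H:6]1[S:5][O:7][C@H:9](C(=O)c2ccco2)[CH2:1]1` have to make, and how does its barrier stand among steps of its class?

Two bonds have to be made, C6-C1 and O7-C9, and none has to be broken outright; C6-S5 and C1-C9 each drop to a single bond.

The step drawn here, read from left to right, is a 1,3-dipolar cycloaddition of a sulfine (a thiocarbonyl oxide) to an alkene.

This sulfine has two forms, and this step starts from the one with the larger group on carbon across from the oxygen; its barrier and reaction energy count from that form alone.

In the sulfine `C/[CH:6]=[S+:5]/[O-:7]`, C6 carries a methyl group and one hydrogen and is doubly bonded to S5. S5 is drawn with a formal positive charge and bears O7, which is drawn with a formal negative charge. The alkene `[CH2:1]=[CH:9]C(=O)c1ccco1` is a vinyl ketone: its terminal methylene carbon C1 is doubly bonded to C9, and C9 carries one hydrogen and the carbonyl group, whose carbon is joined to a furan ring. The product `C[C@@H:6]1[CH2:1][C@@H:9](C(=O)c2ccco2)[O:7][S:5]1` is a five-membered ring of C6, S5, O7, C9 and C1, with no formal charge left on S5 or O7. In it C6 bears the methyl group and C9 bears the ketone group, and each of these two carbons is drawn as a stereocentre.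

Both barriers are electronic energies in the gas phase, counted from the separated molecules, on geometries from B3LYP-D3(BJ)/def2-SVP.

This step's barrier is 3.2 kcal/mol at B3LYP-D3(BJ)/def2-SVP and 14.6 kcal/mol at ωB97M-V/def2-TZVP: it moves by +11.4 kcal/mol.

For that change the class's median is +11.6 kcal/mol over 491 steps computed alike; eight of ten lie between +10.7 kcal/mol and +12.5 kcal/mol; this step lies inside that span.

Take the barrier at B3LYP-D3(BJ)/def2-SVP of a next step computed alike and add the median of its class; the barrier at ωB97M-V/def2-TZVP should lie within 0.9 kcal/mol of that: eight of ten or more of the counted steps lay inside.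

Taken as it is, this step's barrier at B3LYP-D3(BJ)/def2-SVP misses the one at ωB97M-V/def2-TZVP by 11.4 kcal/mol; once the median is added the distance is 0.2 kcal/mol (the sum: 14.8 kcal/mol): within the allowance.

This step is itself among the 491 steps counted.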